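The question is how high the barrier of the step `N#C/[CH:2]=[CH:1]\[CH:8]=[CH2:3].CCOC(=O)[C:7]#[CH:6]>>CCOC(=O)[C:7]1=[CH:6][CH2:3][CH:8]=[CH:1][C@@H:2]1C#N` stands at the level of its optimised structures, and what other levels give on those structures.

Two bonds form. C3-C6 joins the methylene end of `[CH2:3]=[CH:8]/[CH:1]=[CH:2]\C#N` to the terminal alkyne carbon of `[CH:6]#[C:7]C(=O)OCC`, and C2-C7 joins the carbon bearing the cyano group to the alkyne carbon bearing the ester group. In the drawn structures, C3-C8 drops to a single bond, C1-C2 drops to a single bond, C8-C1 rises to a double bond, and the triple bond C6-C7 drops to a double bond. The product holds a six-membered ring of C2, C7, C6, C3, C8 and C1, with the cyano group on C2 and the ester group on C7.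

As drawn, from left to right, this step is a Diels-Alder reaction with an alkyne as the dienophile. Turning an acyl group about its bond to the alkyne carbon can give more than one saddle point, and only one of them is given here, so its barrier is not shown to be the lowest; in a check of twelve reactions of ester and ketone alkynes (b3lyp-d3bj with def2-svp, three starts each, one group turned) two or three were found, the next about as high as the lowest on ten.

At the saddle point the reacting atoms form a ring of six atoms. That saddle point and the minima on both sides were optimised at B3LYP-D3(BJ)/def2-SVP, and every other level is a single point on those structures. Two things are open. How high is the barrier at the level of the optimised structures? And what does each other level give for the barrier and the reaction energy?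

The setting, unless another is named: electronic energy, B3LYP-D3(BJ)/def2-SVP, the gas phase, with a barrier measured from the separated molecules. The saddle point of this step comes with a 15.0 kcal/mol barrier above the separated molecules, in electronic energy at B3LYP-D3(BJ)/def2-SVP in the gas phase. The closing of the ring carries a reaction energy of -67.5 kcal/mol between the separate, relaxed molecules of the two sides, in electronic energy at B3LYP-D3(BJ)/def2-SVP in the gas phase.

Take the functionals in turn, beginning with the level that leaves out the dispersion term. The saddle point then has a 25.1 kcal/mol barrier above the separated molecules, in electronic energy at B3LYP/def2-SVP//B3LYP-D3(BJ)/def2-SVP in the gas phase. For the whole step the calculation gives a reaction energy of -59.3 kcal/mol between the separate, relaxed molecules of the two sides, in electronic energy at B3LYP/def2-SVP//B3LYP-D3(BJ)/def2-SVP in the gas phase. At B3LYP-D3(BJ)/def2-SVP, in electronic energy, the D3(BJ) dispersion term lowers the barrier, counted from the separated molecules, by 10.1 kcal/mol.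

Next comes a different functional on the same basis set. Its single point on the saddle point yields a 19.7 kcal/mol barrier above the separated molecules, in electronic energy at ωB97X-D/def2-SVP//B3LYP-D3(BJ)/def2-SVP in the gas phase. The closing of the ring now carries a reaction energy of -74.3 kcal/mol between the separate, relaxed molecules of the two sides, in electronic energy at ωB97X-D/def2-SVP//B3LYP-D3(BJ)/def2-SVP in the gas phase. With B3LYP-D3(BJ)/def2-SVP as the reference, ωB97X-D/def2-SVP//B3LYP-D3(BJ)/def2-SVP gives a barrier, counted from the separated molecules, that is 4.7 kcal/mol higher, in electronic energy in the gas phase.

The last change is one of basis set, with the functional and dispersion term of the optimisation kept. This single point places the saddle point at a 13.9 kcal/mol barrier above the separated molecules, in electronic energy at B3LYP-D3(BJ)/6-31G(d)//B3LYP-D3(BJ)/def2-SVP in the gas phase. The whole step comes out with a reaction energy of -67.2 kcal/mol between the separate, relaxed molecules of the two sides, in electronic energy at B3LYP-D3(BJ)/6-31G(d)//B3LYP-D3(BJ)/def2-SVP in the gas phase. With B3LYP-D3(BJ)/def2-SVP as the reference, B3LYP-D3(BJ)/6-31G(d)//B3LYP-D3(BJ)/def2-SVP gives a barrier, counted from the separated molecules, that is 1.1 kcal/mol lower, in electronic energy in the gas phase. Outside that comparison, ωB97M-V/def2-TZVP, which benchmarks usually find more accurate, gives this step a barrier of 21.8 kcal/mol and a reaction energy of -66.6 kcal/mol on the same geometries.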